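`ClC(Cl)(Cl)[C:3]([O:7][C@@H:2](c1ccc(Br)cc1)[CH:8]=[CH2:1])=[NH:9]`

N9-C1 forms and O7-C2 breaks in the reaction `ClC(Cl)(Cl)[C:3]([O:7][C@@H:2](c1ccc(Br)cc1)[CH:8]=[CH2:1])=[NH:9]>>ClC(Cl)(Cl)[C:3](=[O:7])[NH:9][CH2:1]/[CH:8]=[CH:2]\c1ccc(Br)cc1`.

The step drawn here, read from left to right, is a [3,3]-sigmatropic rearrangement of an allylic imidate to an amide (the Overman type).

What is the starting molecule? It is built around C2, a stereocentre that carries a hydrogen, a benzene ring with bromine para to C2, a vinyl group made of C8 and its terminal methylene carbon C1, and O7. O7 ties C2 to C3. C3 bears a trichloromethyl group and is double-bonded to N9, which carries one hydrogen.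

What do these two changes join and part? The nitrogen becomes joined to the terminal methylene carbon, and O7 is left bonded to C3 alone.

What becomes of the bonds between these two? On the side of the heteroatoms, C3-O7 rises to a double bond and N9-C3 drops to a single bond. On the carbon side, C2-C8 rises to a double bond and C8-C1 drops to a single bond.

What does the product look like? A trichloroacetyl group sits on N9, and N9 also holds the methylene carbon C1. C2 is now an alkene carbon bearing the brominated ring and one hydrogen, and it is no stereocentre. The drawing places C1 and that ring cis across the new double bond.

What shape do the reacting atoms take at the saddle point? They form a ring of six atoms, a chair.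

All barriers rest on electronic energies from B3LYP-D3(BJ)/def2-SVP; the geometries are those optimised in the gas phase, and a solvent model enters by single-point energies on them; a barrier is counted from the reactant at its lowest located minimum.

This step has a barrier of 26.9 kcal/mol in the gas phase and one of 25.9 kcal/mol in a conductor-like polarizable continuum model of toluene; the shift with the change of medium is -1.0 kcal/mol.

Across the 395 steps counted in this class, this change of medium moves the barrier by -1.0 kcal/mol in the median; -1.7 kcal/mol to -0.2 kcal/mol covers eight of ten steps; this step, itself counted, lies within that span.

If a further step of this class is in question, take 1.0 kcal/mol off the value in the gas phase, and the result estimates that step's barrier in the conductor-like model of toluene; the margin that goes with the estimate is 0.8 kcal/mol, the farthest that the span runs from its median; the margin is as wide as the shift scatters in the class and says nothing of a model's accuracy; with 0.8 kcal/mol of margin on 1.0 kcal/mol, eight cases of ten share the sign of the shift, while its size runs from -1.7 kcal/mol to -0.2 kcal/mol.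

For the step at hand, 26.9 kcal/mol less 1.0 kcal/mol gives 25.9 kcal/mol, the very value computed in the conductor-like model of toluene, to the tenth; the barrier in the gas phase, left as it is, lies 1.0 kcal/mol from the value computed in the conductor-like model of toluene. B3LYP-D3(BJ)/def2-SVP puts this step's gas-phase barrier too low: on the same geometries ωB97M-V/def2-TZVP gives 35.1 kcal/mol.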